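The forecaster thought first of the charge separation in the substrate, which should be very poorly stabilised. The reaction in question is `C[C@:9](Oc1ccccc1)([N@@H+:4]1CCc2cc(O)c(O)cc2[C@@H]1c1ccc2ccccc2c1)[O-:5].[nH:6]1[c:7](cccc1)=[O:8]>>c1ccc(cc1)O[C@@:9](C)([N:4]1CCc2c([C@@H]1c1cc3c(cc1)cccc3)cc(O)c(O)c2)[OH:5].[OH:8][c:7]1cccc[n:6]1`. What happens here is a proton relay by way of 2-pyridone that turns a zwitterionic tetrahedral adduct into the neutral one.

In the substrate, C9 carries a methyl group, a phenoxy group, O5 with a negative charge and N4 with a positive charge. N4 also bears H4 and belongs to a six-membered ring fused to a benzene ring with two hydroxyl groups. In the pyridone, N6 bears H6 and C7 bears O8. Two bonds form, O5-H6 and H4-O8, and two break, N4-H4 and N6-H6.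

The forecaster thought that O5 would be a strongly basic alkoxide. It reasoned, mistakenly, that the neighbouring groups should temper that basicity only slightly; the ammonium nitrogen and the phenoxy group on C9 in fact lower it considerably. It judged that N4 would be a strongly acidic centre on the same carbon. The forecaster reasoned that neutralising both charges would give a large driving force. It assumed that this force would outweigh the cost of turning the pyridone into its hydroxypyridine tautomer. The forecaster expected little reorganisation because the cyclic arrangement of the two molecules should suit the relay. The forecaster inferred its barrier from these two points. It argued that the alkoxide would be the strongest driver of the two transfers. It reasoned that H6 should therefore move well towards O5 and be nearly shared between N6 and O5. That distance should stay longer than a finished hydroxyl bond. The forecaster thought that the other transfer should lag behind. It expected N4-H4 to be only modestly stretched beyond a normal ammonium length.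

OrbMol v2 (a neural network potential) provided both energies and geometries. Gas-phase electronic energy is meant, measured from the path's first minimum, except where stated; at the start of the path the molecules form one complex.

This step has a 4.2 kcal/mol barrier. The blind guess of 3.0 kcal/mol for the barrier proved 1.2 kcal/mol too low. Its energy balance is a reaction energy of -4.5 kcal/mol between the minima at either end, with the products together as one complex. One initial conformer stands behind the barrier.

Now the geometry. The two bonds that break show N6-H6 at 1.05 Å at the path's reactant end and an N4-H4 distance of 1.04 Å at the start of the path. Around H6 the computation gives N6-H6 measuring 1.34 Å in the transition structure and an O5-H6 distance of 1.16 Å at the saddle. The forecast of 1.28 Å for O5-H6 was 0.12 Å too long. Beside this stands an O5-H6 distance of 0.99 Å at the product end.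

Bond orders are Wiberg's, by GFN2-xTB. For the same hydrogen they come to an O5-H6 bond order of 0.50 in the transition structure and an N6-H6 bond order of 0.36. The carbon-oxygen bonds C9-O5 and O8-C7 carry a C9-O5 bond order of 1.15 and an O8-C7 bond order of 1.39. The hydrogen H4 shows an H4-O8 bond order of 0.19 and an N4-H4 bond order of 0.69. Its distances are an H4-O8 distance of 1.48 Å at the saddle and an N4-H4 distance of 1.10 Å at the transition state. The guess of 1.12 Å for N4-H4 turned out 0.02 Å too long. The potential mimics ωB97M-V in def2-TZVPD. To match DFT on steps of this kind, the energy of the saddle point was lowered by three tenths of a kcal/mol.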